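The bonds to account for in `[CH2:5]=[O+:1][O-:6].CCC(CC)C[OH:3]>>CCC(CC)C[O:3][CH2:5][O:1][OH:6]` go by their labels: C5-O3 and O6-H3 form, and O3-H3 breaks. The step drawn here, read from left to right, is an addition of the O-H bond of a single water or alcohol molecule across a carbonyl oxide, computed in the gas phase. Partner A is `[CH2:5]=[O+:1][O-:6]`, which bears O1, C5 and O6, and partner B is `CCC(CC)C[OH:3]`, which bears O3 and H3.

In the drawing, C5 is a methylene carbon joined by a double bond to O1, which bears a formal positive charge, and O1 is joined to O6, which bears a formal negative charge. C5-O1 drops to a single bond in the product, and O1 stays joined to O6. On the other side, O3 carries H3 and a methylene group, and the next carbon along bears two ethyl groups. The product has O3, C5, O1 and O6 in a row, with the former H3 on O6.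

Two questions remain open in the drawing. Does H3 move from O3 to O6 in the same event in which O3 reaches C5, or does an intermediate lie between them? And what does the structure look like at the saddle point? The path runs in one stage. The saddle point shows lengths of 2.05 Å for C5-O3 and 1.58 Å for O6-H3 and 1.04 Å for O3-H3 at the transition state. The bond that breaks starts from O3-H3 at 0.98 Å at the reactant end of the path. The two new bonds end with C5-O3 at 1.39 Å at the product end of the path and O6-H3 at 0.97 Å.

Charges are IAO charges and bond orders are Wiberg bond orders in the IAO basis, at B3LYP-D3(BJ)/def2-SVP. How far has each bond come? For the new link to the methylene carbon, C5-O3 stands at 28% of its change in bond order at the transition state. For the transfer of H3, O6-H3 stands at 14% of its change in bond order, and O3-H3 stands at 14% of its change in bond order. Along the path O6-H3 and O3-H3 change together, and O6-H3 and O3-H3 are about equally far along at the transition state. On average the three forming and breaking bonds stand at 19% of their change in bond order at the transition state, and the transition state is early. The drawn double bond enters here as well, with a bond order of 1.46 for C5-O1 at the transition state.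

Which partner gives electrons in this event? For the orbitals, the gap from the HOMO of partner B to the LUMO of partner A at B3LYP-D3(BJ)/def2-SVP, 4.6 eV, is smaller than the gap from the HOMO of partner A to the LUMO of partner B at B3LYP-D3(BJ)/def2-SVP, 8.1 eV. On the oxygen that bonds to C5, the calculation places -0.56 e on O3 at the reactant end of the path and -0.47 e on O3 at the transition state. On the oxygen that takes up H3, it places -0.42 e on O6 at the reactant end of the path and -0.48 e on O6 at the transition state.

What does it cost to bend the two partners into the arrangement of the saddle point, and what comes back from their contact? For the energies, unless something else is named, barriers are counted from the complex of the two partners and given in free energy (harmonic, 1 M), in the gas phase, at ωB97M-V/def2-TZVP//B3LYP-D3(BJ)/def2-SVP. The electronic distortion energy of partner A at B3LYP-D3(BJ)/def2-SVP in the gas phase, 11.0 kcal/mol, is larger than that of partner B, 3.0 kcal/mol. Opposite these costs stands an electronic interaction energy of -24.8 kcal/mol between the two distorted partners at the transition state at B3LYP-D3(BJ)/def2-SVP in the gas phase.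

How high is the barrier itself? The calculation gives a barrier of 4.0 kcal/mol in free energy (harmonic, 1 M) above the complex of the two partners at ωB97M-V/def2-TZVP//B3LYP-D3(BJ)/def2-SVP in the gas phase. Where does the step end? The computed profile ends with a -41.3 kcal/mol reaction energy in free energy (harmonic, 1 M) between the minima at the two ends of the path at ωB97M-V/def2-TZVP//B3LYP-D3(BJ)/def2-SVP in the gas phase.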